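On seeing `[CH2:2]=[C:5](N)C[CH2:6][CH:1](O)[CH2:9]C` set beside `C/[CH:9]=[CH:1]\O` and `[CH3:2][C:5]1(N)C[CH2:6]1`, the forecaster pictured a cyclic group transfer in which all the reacting atoms take part at once. The drawn structures give the outline. H9 sits on C9, next to the carbinol carbon C1, which bears the hydroxyl group. C1 is joined to the methylene carbon C6, and one further methylene group links C6 to C5, the carbon that carries the amino group and the double bond to the terminal methylene C2. In the step H9-C9 breaks and C2-H9 forms. C6-C1 breaks and C5-C6 forms. The new C5-C6 bond closes the three-membered ring of the amine product, while C1 and C9 leave as the enol. With the labels in place the step reads `C[CH2:9][CH:1](O)[CH2:6]C[C:5](N)=[CH2:2]>>C/[CH:9]=[CH:1]\O.N[C:5]1([CH3:2])C[CH2:6]1`.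

The forecaster reasoned that the hydroxyl group on C1 would support the growing double bond of the enol. It thought that the amino group on C5 would make C2 willing to take up the hydrogen. Against this help the forecaster reasoned that closing a three-membered ring should cost energy, and that a cyclic array would have to be gathered from a flexible chain. It argued that the hydrogen transfer and the two changes between carbon atoms would all be partly advanced at once. The thermal cleavage of a bond between two carbon atoms was expected to be costly, and the ring closure was expected to add to that cost. For the geometry the forecaster expected the two bonds between carbon atoms to be about midway in their change. The forecaster assumed that the bonds made and the bonds lost would be of like strength, and it assumed that the overall energy change would be close to zero. The saddle point should therefore lie in the middle of the path.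

The optimised saddle point has its reacting atoms in a ring of six atoms and shows a single imaginary frequency of 960i cm-1. The geometry comes next, beginning with the ring-closing contact. The calculation places C5-C6 at 2.16 Å at the transition state, against C5-C6 at 1.50 Å at the product end of the path. The blind forecast of 2.20 Å for C5-C6 at the transition state came out 0.04 Å too long, which counts as a hit. The bond that releases the enol starts with C6-C1 at 1.55 Å at the reactant end of the path, and the saddle point has C6-C1 at 2.26 Å at the transition state. For this second distance, the forecast of 2.10 Å for C6-C1 came out 0.16 Å too short. The hydrogen in transit is found with C2-H9 at 1.26 Å and H9-C9 at 1.52 Å. In the motion across the saddle point, H9-C9 makes up 55% of the stretching of the four forming and breaking bonds in the imaginary mode, and C2-H9 makes up 40% of the stretching of the four forming and breaking bonds in the imaginary mode.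

How far each bond has come is read from bond orders, and a convention is needed for them: by bond order is meant the Wiberg bond order in the IAO basis, by charge the IAO charge, at B3LYP-D3(BJ)/def2-SVP. On the hydrogen side, H9-C9 stands at 66% of its change in bond order at the transition state, and C2-H9 stands at 62% of its change in bond order. Among the carbon atoms, C6-C1 stands at 56% of its change in bond order, and C5-C6 stands at 38% of its change in bond order. At the transition state, C2-H9 is further along than C5-C6. On average the four forming and breaking bonds stand at 56% of their change in bond order at the transition state. As to where the saddle point lies on the path, the blind forecast that the transition state would be central holds: the transition state is central.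

What remains is the height of the climb. One convention covers the energies: unless something else is named, an energy here is an electronic energy at ωB97M-V/def2-TZVP on geometries from B3LYP-D3(BJ)/def2-SVP in the gas phase, and a barrier is counted from the minimum at the reactant end of the path. Between its two ends the step has a reaction energy in electronic energy between the minima at the two ends of the path at ωB97M-V/def2-TZVP//B3LYP-D3(BJ)/def2-SVP in the gas phase that comes to 22.7 kcal/mol. At this level the step is more uphill than the forecaster's guess of an overall energy change close to zero. The computed path leads over a barrier in electronic energy above the minimum at the reactant end of the path at ωB97M-V/def2-TZVP//B3LYP-D3(BJ)/def2-SVP in the gas phase that comes to 98.0 kcal/mol. The blind forecast of 50.0 kcal/mol for the barrier in electronic energy above the minimum at the reactant end of the path at ωB97M-V/def2-TZVP//B3LYP-D3(BJ)/def2-SVP in the gas phase came out 48.0 kcal/mol too low.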